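`O=C(c1cc(O)c(O)c(O)c1)[O:7][C@@H:2]1[C@H:8]([OH:5])[C@@H:10]([O:14][c:3]2c(-c3ccc(O)cc3)oc3cc(O)cc(O)c3c2=[O:11])[O:1][C@H:4]([CH3:12])[C@@H:13]1[OH:6]`

A tetrahydropyran ring forms the centre of this molecule, and aromatic rings hang from it through oxygen links. Ester oxygen O7 on C2 joins it to a trihydroxybenzoyl ring, and ether oxygen O14 on C10 joins it to C3 of a flavone, a fused benzopyranone core that also carries a hydroxyphenyl ring. `O=C(c1cc(O)c(O)c(O)c1)[O:7][C@@H:2]1[C@H:8]([OH:5])[C@@H:10]([O:14][c:3]2c(-c3ccc(O)cc3)oc3cc(O)cc(O)c3c2=[O:11])[O:1][C@H:4]([CH3:12])[C@@H:13]1[OH:6]` The moving part is the central ring itself, C4-C13-C2-C8-C10-O1, closed by the bond from O1 back to C4. The motion is a tetrahydropyran ring moving out of its chair. C12 on C4 is equatorial, O6 on C13 is axial, O7 on C2 is equatorial, O5 on C8 is axial and O14 on C10 is axial in the starting chair. The path starts from this chair, which need not be the lower one. A neural network potential named OrbMol v2 supplied geometries and energies.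

The forecast began from the drawing, where O5 and O6 stood axial on one face across C2, paying some repulsion while perhaps sharing a weak hydrogen bond, and O14 stood axial on the other face at C10, held there by donation from a lone pair of O1. Leaving the chair, it reasoned, would force eclipsing along the ring bonds, and a plain ring served as the standard for that cost. It then judged the crest somewhat lower here, as pulling O5 away from O6 would relieve their crowding early in the motion and the ring oxygen would ease torsion on its own bonds. Against this it weighed a weaker alignment of the lone pair with the C10-O14 bond in the twist-boat and a likely disturbance to hydrogen bonds, chiefly from the hydroxyl on O5 to O6 and any contact between that hydroxyl and the flavone carbonyl O11. The flavone and the gallate looked free to swing outward into pseudo-equatorial places and avoid serious clashes, although any stacking between them might change. Gains and losses seemed to cancel almost entirely, with the relief of diaxial crowding just ahead of the lost stabilisation. The forecast therefore placed the twist-boat a fair way above the chair and the barrier a little below the usual value.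

A chair lies at the start and a twist-boat at the end. The potential imitates ωB97M-V with def2-TZVPD. H5 belongs to the hydroxyl O5 on C8, and O11 is the carbonyl oxygen on the carbon bonded to C3, the flavone carbon that holds O14. The ring's puckering amplitude goes from 0.55 Å in the chair to 0.57 Å at the transition state and to 0.78 Å in the twist-boat. In the chair H5···O11 is 4.6 Å, at the saddle point 2.0 Å, in the twist-boat 1.9 Å. The group joined through C10-O14 turns as well. Barriers start from the first minimum, as gas-phase electronic energy. The path opens with a climb of 10.1 kcal/mol to the saddle point. The barrier is that of one initial conformer. The guess for the barrier, 8.5 kcal/mol, came out 1.6 kcal/mol too low. The second minimum sits 5.2 kcal/mol above the first. The twist-boat has a return barrier of 4.9 kcal/mol. The guess of 4.5 kcal/mol for the end minus the start lay 0.7 kcal/mol too low. This is the first leg of a ring inversion; the way on to the other chair was not computed.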